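The forecaster could see two drawn structures, the list of bonds that change, and the setting of the calculation. It could see no energy, no distance and no charge. The reactant is `C=[C:2](C)[O:4][NH:6]CC` and the product is `C=[C:2](C)[N@@H+:6](CC)[O-:4]`.

What do the drawings alone say? In the reactant, C2 is the inner carbon of an alkene. It carries a methyl group and is bonded to O4. O4 is bonded to N6, and N6 carries a hydrogen and an ethyl group. In the product, C2 sits on N6, which now has a formal positive charge, and O4 has a formal negative charge and N6 as its only neighbour. N6-C2 forms and C2-O4 breaks. The link between nitrogen and oxygen is drawn on both sides of the arrow. The three reacting atoms therefore make a ring of three atoms at the transition state.

How did the forecaster get from there to a barrier? The forecaster reasoned that a migration of a trigonal carbon across three centres is costly in itself. It reasoned that the lone pair on nitrogen would have to capture the carbon while the bond to oxygen stretches. It thought that this would also disturb the conjugation of the alkene with oxygen. From these points it expected the climb to be hard.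

Where did it place the transition state? The forecaster argued that a product with separated charges should be poorly stabilised without a surrounding medium. It expected the product to lie above the reactant, and it concluded that the transition state should therefore be shifted toward the product side.

What did that imply for the two distances? The forecaster expected the forming bond to be developed and the breaking bond to be stretched. It guessed that the forming bond would be the shorter of the two.

Now to the geometry of the calculation. The calculation gives a saddle point with a single imaginary frequency of 675i cm-1. In the starting minimum the calculation gives a C2-O4 distance of 1.38 Å at the reactant end of the path. At the saddle point it gives 1.59 Å for N6-C2 and 1.65 Å for C2-O4 at the transition state. The other end of the path shows an N6-C2 distance of 1.49 Å at the product end of the path.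

How far have the two bonds changed at that point? A convention is needed here: charges are IAO charges and bond orders are Wiberg bond orders in the IAO basis, at B3LYP-D3(BJ)/def2-SVP. The calculation gives an N6-C2 bond order of 0.65 at the transition state and a C2-O4 bond order of 0.54. In terms of progress, N6-C2 has made 71% of its change in bond order, and C2-O4 has made 51% of its change in bond order. On average the two forming and breaking bonds stand at 61% of their change in bond order. On the course of the path, along the path the bonds change in one stage.

Where does the charge sit? At the start the calculation finds N6 with a charge of -0.24 e at the reactant end of the path and O4 with a charge of -0.29 e. At the saddle point it finds N6 with a charge of 0.00 e at the transition state and O4 with a charge of -0.46 e.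

How high is the climb? A second convention comes in here: unless something else is named, an energy here is an electronic energy at ωB97M-V/def2-TZVP on geometries from B3LYP-D3(BJ)/def2-SVP in the gas phase, and a barrier is counted from the minimum at the reactant end of the path. The calculation gives a barrier of 52.6 kcal/mol in electronic energy above the minimum at the reactant end of the path at ωB97M-V/def2-TZVP//B3LYP-D3(BJ)/def2-SVP in the gas phase. For the step as a whole it gives a reaction energy of 17.5 kcal/mol in electronic energy between the minima at the two ends of the path at ωB97M-V/def2-TZVP//B3LYP-D3(BJ)/def2-SVP in the gas phase.

The verdicts remain, item by item. On the barrier: the blind forecast of 45.0 kcal/mol for the barrier in electronic energy above the minimum at the reactant end of the path at ωB97M-V/def2-TZVP//B3LYP-D3(BJ)/def2-SVP in the gas phase came out 7.6 kcal/mol too low. On the position of the saddle point: the blind forecast that the transition state would be late holds: this is a late transition state. On the forming bond: the blind forecast of 1.85 Å for N6-C2 at the transition state came out 0.26 Å too long. On the breaking bond: the forecast of 1.95 Å for C2-O4 came out 0.30 Å too long.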